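`c1coc(C/[C:5](=[O+:4]/[O-:1])[CH2:2]c2ncco2)n1`

Which bonds change in this step, and what does its barrier come to? In the reactant, C5 is the carbon of the carbonyl oxide unit; each of its carbon neighbours is a methylene group, and each of these bears an oxazole ring, joined through the ring carbon that lies between the ring oxygen and the ring nitrogen. The reaction as drawn is `c1coc(C/[C:5](=[O+:4]/[O-:1])[CH2:2]c2ncco2)n1>>c1coc(C/[C:5]([O:4][OH:1])=[CH:2]\c2ncco2)n1`. As drawn, from left to right, this step is a 1,4-shift of a hydrogen from the syn alkyl group of a carbonyl oxide to its end oxygen. The reactant has a formal positive charge on O4 and a formal negative charge on O1, with O4 double-bonded to C5 and singly bonded to O1. O1 is the end oxygen, and it bears no hydrogen. C2 is the methylene carbon that gives up H2; its other neighbours are C5, the ring carbon of one oxazole and a second hydrogen. In the step, H2-C2 breaks and H2-O1 forms. C2-C5 rises to a double bond and C5-O4 drops to a single bond. The formal charges on O4 and O1 are gone in the product `[OH:1][O:4]/[C:5](=[CH:2]/c1ncco1)Cc1ncco1`: O1 now bears the former H2 in a hydroperoxy group, O4 joins that group to C5, and C2 bears its remaining hydrogen and its oxazole ring at the new double bond to C5. In this class one molecule passes through the saddle point; its barriers here are measured from the reactant at its lowest located minimum, at B3LYP-D3(BJ)/def2-SVP, on that level's own geometries and harmonic frequencies, the gas ideal at 1 atm, 298.15 K. Three terms lead from the electronic barrier to the free energy of activation: zero-point energy, thermal enthalpy, and minus the temperature times the entropy, each as a change. In free energy the barrier of this step reads 11.3 kcal/mol, in electronic energy 13.2 kcal/mol: they differ by the correction, -1.9 kcal/mol. -2.5 kcal/mol is the median correction over 52 of the class's steps, and -3.5 kcal/mol to -2.1 kcal/mol holds four in five of them; the step told here lies over that range. For a further step of the class: its electronic barrier less 2.5 kcal/mol, margin 1.0 kcal/mol: enough in at least four of five counted steps. 13.2 kcal/mol less 2.5 kcal/mol leaves 10.7 kcal/mol; computed: 11.3 kcal/mol; the gap, 0.6 kcal/mol, lies inside the margin; the margin is the longer of that range's two sides from the median, so a step beyond the end nearer the median can still lie inside it.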